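In `[N-:1]=[N+:8]=[O:7].c1ccc(C[C:2]#[CH:5])nc1>>c1ccc(C[c:2]2[n:1][n:8][o:7][cH:5]2)nc1` the bonds to be made are O7-C5 and N1-C2. The step drawn here, read from left to right, is a 1,3-dipolar cycloaddition of nitrous oxide to an alkyne. Nitrous oxide is drawn as an open chain of three atoms: N1 at one end with a formal negative charge, N8 in the centre with a formal positive charge, and O7 at the other end, joined by the double bonds N8-N1 and O7-N8. The alkyne has its triple bond C5-C2 at the end of a carbon chain: C5 bears a hydrogen, and C2 bears a methylene group that is attached to a pyridine ring at the carbon next to the ring nitrogen. At the saddle point the reacting atoms form a ring of five atoms. Nothing has to be broken outright: C5-C2 gives up its triple bond, and O7-N8 and N8-N1 their double bonds, to become ring bonds of the product. The new ring in the product is closed by O7-C5 and N1-C2; it keeps the hydrogen on C5 and the methylene group on C2, and N1 and N8 are uncharged as drawn. Measured from the separated molecules, the two barriers share one level, B3LYP-D3(BJ)/def2-SVP in the gas phase, which also gave geometries and harmonic frequencies; in this class two molecules meet at the saddle point. A barrier with zero-point energy is the electronic barrier plus the change in the energy that vibrations retain at absolute zero. With zero-point energy the barrier of this step reads 24.8 kcal/mol, in electronic energy 24.2 kcal/mol: they differ by the correction, +0.6 kcal/mol. Four in five of 119 counted steps of the class show a correction from +0.5 kcal/mol to +0.7 kcal/mol, median +0.6 kcal/mol; this step's correction lies inside that range. Add 0.6 kcal/mol to a further step's electronic barrier to estimate its barrier with zero-point energy; of the class's counted steps at least four in five lay within the margin, 0.1 kcal/mol. Applied here the rule yields 24.8 kcal/mol, the calculation 24.8 kcal/mol; that leaves 0.0 kcal/mol, which is inside the margin.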